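`C[C-:1]1O[C:9](N)=[N+:5](C)[C@@H:3]1O`

One bond has to break: C3-N5, the link between the carbon that bears the hydroxyl group and the methylated ring nitrogen. No new bond between atoms is made. The reactant `C[C-:1]1O[C:9](N)=[N+:5](C)[C@@H:3]1O` is a ring of five atoms, with a formal negative charge on C1 and a formal positive charge on N5. In the drawing C1 is joined to C3 by a single bond, and C9 to N5 by a double bond.

What is left when the ring has opened? The product is `C/[C:1](O/[C:9](N)=[N:5]/C)=[CH:3]\O`, an open chain. C1-C3 rises to a double bond in the same step, and both formal charges are gone from the drawing. The oxygen between C1 and C9 still holds the two parts of the molecule to each other. At the saddle point the reacting atoms form a ring of five atoms.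

How high is the barrier for this opening, and how does the number move when the same stationary points are evaluated at other levels? An energy needs its convention, and here what follows is electronic energy at B3LYP-D3(BJ)/def2-SVP in the gas phase wherever nothing else is named, with each barrier counted from the minimum at the reactant end of the path.

What does the geometry's own level say of the step? For the opening of the ring the calculation gives a barrier in electronic energy above the minimum at the reactant end of the path at B3LYP-D3(BJ)/def2-SVP in the gas phase that comes to 5.9 kcal/mol. Across the step it gives a reaction energy of -33.5 kcal/mol in electronic energy between the minima at the two ends of the path at B3LYP-D3(BJ)/def2-SVP in the gas phase.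

What happens when the dispersion term is left out and all else is kept? The calculation then gives a barrier in electronic energy above the minimum at the reactant end of the path at B3LYP/def2-SVP//B3LYP-D3(BJ)/def2-SVP in the gas phase that comes to 6.1 kcal/mol. Seen from the other side, at B3LYP-D3(BJ)/def2-SVP, in electronic energy, the D3(BJ) dispersion term moves the barrier, counted from the minimum at the reactant end of the path, by 0.3 kcal/mol, which counts as about the same. For the reaction as a whole the calculation gives a reaction energy of -34.6 kcal/mol in electronic energy between the minima at the two ends of the path at B3LYP/def2-SVP//B3LYP-D3(BJ)/def2-SVP in the gas phase.

What does the next level in the row give, as a single point on the saddle point and on the minima on both sides of it? The calculation gives a barrier in electronic energy above the minimum at the reactant end of the path at M06-2X/def2-TZVP//B3LYP-D3(BJ)/def2-SVP in the gas phase that comes to 6.1 kcal/mol. As for the shift, going from B3LYP-D3(BJ)/def2-SVP to M06-2X/def2-TZVP//B3LYP-D3(BJ)/def2-SVP, in electronic energy in the gas phase, moves the barrier, counted from the minimum at the reactant end of the path, by 0.2 kcal/mol, which counts as about the same. The opened chain comes out with a reaction energy of -35.7 kcal/mol in electronic energy between the minima at the two ends of the path at M06-2X/def2-TZVP//B3LYP-D3(BJ)/def2-SVP in the gas phase.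

One level remains, again as single points on the same set of stationary points. How high does it put the saddle point? Here the calculation gives a barrier in electronic energy above the minimum at the reactant end of the path at ωB97M-V/def2-TZVP//B3LYP-D3(BJ)/def2-SVP in the gas phase that comes to 6.3 kcal/mol. Between ring and chain it gives a reaction energy of -33.0 kcal/mol in electronic energy between the minima at the two ends of the path at ωB97M-V/def2-TZVP//B3LYP-D3(BJ)/def2-SVP in the gas phase. Set against the geometry's own level, going from B3LYP-D3(BJ)/def2-SVP to ωB97M-V/def2-TZVP//B3LYP-D3(BJ)/def2-SVP, in electronic energy in the gas phase, moves the barrier, counted from the minimum at the reactant end of the path, by 0.4 kcal/mol, which counts as about the same.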